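`[CH2:4]=[CH:3][CH:2]=[CH2:7].C[N:8]=[O:9]>>C[N:8]1[CH2:4][CH:3]=[CH:2][CH2:7][O:9]1`

`CS(=O)(=O)/[CH:7]=[CH:2]/[CH:3]=[CH2:4].C[N:8]=[O:9]>>CS(=O)(=O)[C@@H:7]1[CH:2]=[CH:3][CH2:4][N:8](C)[O:9]1`

The two reactions drawn here belong to one class: read from left to right, each is a hetero-Diels-Alder reaction of a diene with a heterodienophile.

One swap separates the two drawings: a hydrogen on C7 in the hydrogen member is a methylsulfonyl group in the methylsulfonyl member. That group is a sulfur carrying two doubly bonded oxygens and a methyl, attached to C7 through the sulfur. The hydrogen member's diene is butadiene, a chain of four carbons running C4, C3, C2, C7, with double bonds at C4-C3 and C2-C7. The methylsulfonyl member has the same chain with the group on its C7 end. The partner in both is nitrosomethane: a methyl on N8, and N8 double-bonded to O9.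

Same bond changes in both. Two bonds form, C4-N8 and C7-O9, and none is drawn as breaking. C4-C3 drops to a single bond, C2-C7 drops to a single bond, N8-O9 drops to a single bond, and C3-C2 rises to a double bond. C7 takes the new bond to O9, so the changed group stands directly on a reacting atom.

Each product is a six-membered ring running N8, C4, C3, C2, C7, O9, with a methyl on N8. In the hydrogen member's product C7 is a methylene. In the methylsulfonyl member's product C7 bears the group and is a stereocentre, drawn as one configuration.

The numbers compared are electronic energies in the gas phase; gaps of 1.0 kcal/mol or less are left uncalled; the zero of both barriers is the separated molecules; no structure is optimised anew for either level: the geometries are those of B3LYP-D3(BJ)/def2-SVP. At M06-2X/def2-TZVP, the hydrogen member has a barrier of 12.4 kcal/mol and the methylsulfonyl member one of 10.1 kcal/mol, a gap of 2.3 kcal/mol with the methylsulfonyl member as the lower. At ωB97M-V/def2-TZVP the calculation gives 13.8 kcal/mol for the hydrogen member and 11.3 kcal/mol for the methylsulfonyl member: the two lie 2.5 kcal/mol apart, and the methylsulfonyl member has the lower barrier. The barriers move by +1.4 kcal/mol for the hydrogen member and by +1.2 kcal/mol for the methylsulfonyl member between M06-2X/def2-TZVP and ωB97M-V/def2-TZVP; with its sign, as the methylsulfonyl member's barrier less the hydrogen member's, the gap reads -2.3 kcal/mol and then -2.5 kcal/mol: a move of 0.2 kcal/mol. Among 527 counted pairs that 530 reactions of the class form, barriers move by 0.5 kcal/mol in the median, gaps by 0.2 kcal/mol, each taken without its sign; in eight of ten pairs the gap moves by 0.4 kcal/mol at most; where the gap is called at M06-2X/def2-TZVP, in 379 pairs, the order holds at ωB97M-V/def2-TZVP in 361, turns in none and is too close to call in 18; this pair is among those counted. If a further pair of this class is in question, the gap at M06-2X/def2-TZVP stands for the gap at ωB97M-V/def2-TZVP, give or take 0.4 kcal/mol in eight cases of ten; a barrier by itself moves by 0.5 kcal/mol in the median, at least twice as far as a gap (0.2 kcal/mol); none of these numbers says how accurate either level is. Worked on this pair: a move of 0.2 kcal/mol, within the 0.4 kcal/mol that eight of ten keep; the order of the two holds, with the methylsulfonyl member the lower at M06-2X/def2-TZVP as at ωB97M-V/def2-TZVP.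

How often such an estimate holds was counted on some computed cases of the class; for further cases it may hold less often.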